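What the forecaster had in front of it: the structures, the list of bonds that change, the level, the medium and the question asked. What it lacked: every number from the calculation. Written out, the reaction as drawn is `C[S:4]Cc1cccc(Cl)c1.C[CH2:1][Cl:6]>>C[S@@+:4](Cc1cccc(Cl)c1)[CH2:1]C.[Cl-:6]`.

As drawn, from left to right, this step is a bimolecular alkylation of a sulfide by an alkyl halide to a sulfonium salt.

Partner A is `C[S:4]Cc1cccc(Cl)c1`, which bears S4, and partner B is `C[CH2:1][Cl:6]`, which bears C1 and Cl6.

Reading the drawing first. S4 stands between a methyl group and a benzyl carbon. That benzyl carbon links S4 to a ring with a chlorine meta to it. Partner B is a two-carbon chain, and C1 carries Cl6 and a methyl group. Both partners are neutral as drawn. S4-C1 forms and C1-Cl6 breaks. On the product side S4 bears a formal positive charge and is bonded to three carbons, and Cl6 is the chloride anion.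

Now the forecast, from those structures alone. The forecaster reasoned that a neutral pair going to a cation and an anion would be a charge-separating step. The polar medium should therefore favour the transition state over the neutral complex. The forecaster thought the sulfur only moderately strong as a nucleophile and chloride only a moderate leaving group. The substituents should matter little directly. The methyl group on S4 would be a small donor. The benzyl arm with its meta chlorine should be mildly withdrawing through induction. The flexible arm should not get much in the way of the attack. The methyl group on C1 should add a slight obstacle at the backside. The forecaster guessed a value for the barrier from these effects combined.

For the geometry the forecaster pictured a transition state that would be roughly synchronous. It expected C1-Cl6 to be stretched well beyond its equilibrium length. S4-C1 should still be long at that point. The forecaster guessed a length for each of these two bonds on that footing. The forecaster concluded that the transition state would be central.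

Now the calculation, geometry first. The path has a single stage. The saddle point between the two ends has a single imaginary frequency of 382i cm-1.

For the bond to chlorine, the optimised structures show C1-Cl6 at 1.84 Å at the reactant end of the path and C1-Cl6 at 2.42 Å at the transition state. The forecast of 2.30 Å for C1-Cl6 is 0.12 Å shorter than the calculated value and counts as a hit.

The sulfur side comes next, where the optimised structures have S4-C1 at 1.83 Å at the product end of the path and S4-C1 at 2.53 Å at the transition state. The forecast of 2.40 Å for S4-C1 is 0.13 Å shorter than the calculated value and counts as a hit.

Lengths alone leave the electronic side open, so a note on terms. By bond order is meant the Wiberg bond order in the IAO basis, by charge the IAO charge, at B3LYP-D3(BJ)/ma-def2-SVP (with p functions on hydrogen).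

With that settled, how far have the two bonds come? The saddle point carries a bond order of 0.37 for S4-C1 at the transition state and a bond order of 0.41 for C1-Cl6. S4-C1 has made 38% of its change in bond order, and C1-Cl6 has made 57% of its change in bond order. The two forming and breaking bonds have made 48% of their change in bond order on average. The motion along the imaginary mode is worth writing down as well: of the stretching of the two forming and breaking bonds in the imaginary mode, S4-C1 makes up 49%. The blind forecast that the transition state would be central holds: this is a central transition state.

Charges on the reacting atoms go in the notes too, each atom beside itself. Sulfur comes with S4 with a charge of 0.04 e at the reactant end of the path and S4 with a charge of 0.26 e at the transition state. The carbon under attack has C1 with a charge of -0.19 e at the reactant end of the path and C1 with a charge of -0.09 e at the transition state. The chlorine has Cl6 with a charge of -0.19 e at the reactant end of the path and Cl6 with a charge of -0.68 e at the transition state. Per partner, partner A has given up 0.29 e of charge at the transition state, and partner B has taken up 0.29 e of charge at the transition state.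

Last come the energies. Unless something else is named, an energy here is an electronic energy at ωB97M-V/def2-TZVP on geometries from B3LYP-D3(BJ)/ma-def2-SVP (with p functions on hydrogen) in a conductor-like polarizable continuum model of acetonitrile, and a barrier is counted from the complex of the two partners; the geometries were optimised in that medium too.

Splitting the saddle point into its parts starts with the cost of bending each partner into its shape there. The electronic distortion energy of partner A at B3LYP-D3(BJ)/ma-def2-SVP (with p functions on hydrogen) in a conductor-like polarizable continuum model of acetonitrile, 0.1 kcal/mol, is smaller than that of partner B, 24.8 kcal/mol. Against that stands an electronic interaction energy of -10.7 kcal/mol between the two distorted partners at the transition state at B3LYP-D3(BJ)/ma-def2-SVP (with p functions on hydrogen) in a conductor-like polarizable continuum model of acetonitrile.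

Across the step as a whole the calculation has a reaction energy of -5.5 kcal/mol in electronic energy between the minima at the two ends of the path at ωB97M-V/def2-TZVP//B3LYP-D3(BJ)/ma-def2-SVP (with p functions on hydrogen) in a conductor-like polarizable continuum model of acetonitrile.

And the barrier itself, at five levels on the same geometries: the barrier in electronic energy above the complex of the two partners in a conductor-like polarizable continuum model of acetonitrile, always with the saddle point and the minima on both sides as optimised at B3LYP-D3(BJ)/ma-def2-SVP (with p functions on hydrogen), comes to 17.3 kcal/mol at B3LYP-D3(BJ)/ma-def2-SVP (with p functions on hydrogen), 19.1 kcal/mol at B3LYP-D3(BJ)/def2-TZVP, 25.5 kcal/mol at M06-2X/def2-TZVP, 25.7 kcal/mol at ωB97X-D/def2-TZVP and 25.2 kcal/mol at ωB97M-V/def2-TZVP. The blind forecast of 25.0 kcal/mol for the barrier in electronic energy above the complex of the two partners at ωB97M-V/def2-TZVP//B3LYP-D3(BJ)/ma-def2-SVP (with p functions on hydrogen) in a conductor-like polarizable continuum model of acetonitrile lies 0.2 kcal/mol under the calculated value and counts as a hit.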